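Student: When somebody quotes the barrier of this cycloaddition, which number do they mean?

Tutor: Begin with the two molecules as drawn. The first partner, `[CH:1]#[N+:5][CH2-:6]`, is a chain of three atoms, C1, N5 and C6; N5 carries the formal positive charge and the methylene end C6 the formal negative one. The second partner, `C/[CH:9]=[CH:2]/SC`, is an alkene with a methylthio group on C2 and a methyl group on C9, on opposite sides of the double bond. In the product `CS[C@H:2]1[CH2:6][N:5]=[CH:1][C@@H:9]1C` a five-membered ring has closed. C1-C9 forms and C6-C2 forms, while C9-C2 drops to a single bond and C1-N5 drops from a triple to a double bond.

From the structures alone, the forecaster reasoned that a charged three-atom partner of this kind should add to an alkene readily. It thought that the sulfur and methyl groups would make this alkene a poorer match and would push the climb up somewhat. For the reaction energy, the forecaster expected a strong release, because two pi bonds would be traded for two sigma bonds and a stable cyclic imine.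

Now the energies need a convention: what follows is electronic energy at ωB97M-V/def2-TZVP on geometries from B3LYP-D3(BJ)/def2-SVP in the gas phase wherever nothing else is named, with each barrier counted from the separated molecules. For the climb to the saddle point the calculation gives a barrier in electronic energy above the separated molecules at ωB97M-V/def2-TZVP//B3LYP-D3(BJ)/def2-SVP in the gas phase that comes to 7.3 kcal/mol. On that count, the blind forecast of 9.0 kcal/mol for the barrier in electronic energy above the separated molecules at ωB97M-V/def2-TZVP//B3LYP-D3(BJ)/def2-SVP in the gas phase was 1.7 kcal/mol too high, which counts as a hit. The whole step ends with a -75.2 kcal/mol reaction energy in electronic energy between the separate, relaxed molecules of the two sides at ωB97M-V/def2-TZVP//B3LYP-D3(BJ)/def2-SVP in the gas phase. The blind forecast of -55.0 kcal/mol for the reaction energy in electronic energy between the separate, relaxed molecules of the two sides at ωB97M-V/def2-TZVP//B3LYP-D3(BJ)/def2-SVP in the gas phase was 20.2 kcal/mol too high.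

The first thing that can be varied is the starting point of the count. The two partners form a complex on the way in, and from there the same saddle point shows a barrier in electronic energy above the complex of the two partners at ωB97M-V/def2-TZVP//B3LYP-D3(BJ)/def2-SVP in the gas phase that comes to 11.4 kcal/mol. At the level of the geometries themselves, counted from the complex of the two partners the barrier in electronic energy at B3LYP-D3(BJ)/def2-SVP in the gas phase is 5.4 kcal/mol higher than counted from the separated molecules. One caution: in a basis of this size each partner borrows the other's basis functions once the two are close, which lowers the complex and the transition state by a few kcal/mol against the separated molecules (basis-set superposition).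

The second thing is the level of theory on unchanged geometries: with the saddle point and the minima on both sides kept as optimised at B3LYP-D3(BJ)/def2-SVP, the barrier in electronic energy above the separated molecules in the gas phase comes to 5.0 kcal/mol at B3LYP-D3(BJ)/def2-SVP, 3.3 kcal/mol at B3LYP-D3(BJ)/6-31G(d), 4.6 kcal/mol at M06-2X/6-31G(d) and 7.3 kcal/mol at ωB97M-V/def2-TZVP. Against the geometry's own level, in electronic energy in the gas phase, the change from B3LYP-D3(BJ)/def2-SVP to B3LYP-D3(BJ)/6-31G(d)//B3LYP-D3(BJ)/def2-SVP lowers the barrier, counted from the separated molecules, by 1.7 kcal/mol. For the other functional, in electronic energy in the gas phase, the change from B3LYP-D3(BJ)/def2-SVP to M06-2X/6-31G(d)//B3LYP-D3(BJ)/def2-SVP moves the barrier, counted from the separated molecules, by 0.4 kcal/mol, which counts as about the same.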